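`CC(C)(C)[C:2]([C:1](C)=[CH2:4])=[N+:3]=[N-:9]`

Notes to self on what "the barrier" means for this one. C2 carries the tert-butyl group and the diazo unit, with N3 in the middle of that unit and N9 at its terminal end; the formal charges sit on N3 and N9. Next door, C1 carries a methyl group and a double bond to the methylene end C4. The step as drawn: `CC(C)(C)[C:2]([C:1](C)=[CH2:4])=[N+:3]=[N-:9]>>CC(C)(C)[C:2]1=[C:1](C)[CH2:4][N:9]=[N:3]1`. As drawn, from left to right, this step is a 1,5-electrocyclisation of a vinyldiazo compound to a 3H-pyrazole.

Reading the drawing: C4-N9 is the new bond. C1-C2 rises to a double bond. C4-C1 drops to a single bond. C2-N3 drops to a single bond. The product is a five-membered ring.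

So what is open? How high is the saddle point, how far does that number move from one kind of energy to the next, and from which point is it counted?

Convention for these notes: barriers are counted from the reactant at its lowest located minimum; unless something else is named they are given in electronic energy, in the gas phase, at ωB97M-V/def2-TZVP//B3LYP-D3(BJ)/def2-SVP. The step faces a barrier in electronic energy above the reactant at its lowest located minimum at ωB97M-V/def2-TZVP//B3LYP-D3(BJ)/def2-SVP in the gas phase that comes to 23.6 kcal/mol.

Now the kinds of energy, one rung at a time. Zero-point energy is the next rung, where the step has a barrier in electronic energy with zero-point energy above the reactant at its lowest located minimum at ωB97M-V/def2-TZVP//B3LYP-D3(BJ)/def2-SVP in the gas phase that comes to 22.6 kcal/mol. Enthalpy comes next, with a barrier in enthalpy above the reactant at its lowest located minimum at ωB97M-V/def2-TZVP//B3LYP-D3(BJ)/def2-SVP in the gas phase that comes to 22.1 kcal/mol. Going from electronic energy to enthalpy at B3LYP-D3(BJ)/def2-SVP in the gas phase lowers the barrier, counted from the reactant at its lowest located minimum, by 1.5 kcal/mol. Free energy is the next rung, and the calculation has a barrier in free energy (harmonic, 1 atm) above the reactant at its lowest located minimum at ωB97M-V/def2-TZVP//B3LYP-D3(BJ)/def2-SVP in the gas phase that comes to 23.4 kcal/mol. The low modes get their own treatment in the next number, a barrier in free energy (low modes after Grimme, 1 atm) above the reactant at its lowest located minimum at ωB97M-V/def2-TZVP//B3LYP-D3(BJ)/def2-SVP in the gas phase that comes to 23.1 kcal/mol. Going from electronic energy to free energy (low modes after Grimme, 1 atm) at B3LYP-D3(BJ)/def2-SVP in the gas phase moves the barrier, counted from the reactant at its lowest located minimum, by 0.5 kcal/mol, which counts as about the same.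

The standard state is the reference concentration at which each dissolved species is taken to stand when a free energy is quoted. With that switched, the harmonic treatment comes with a barrier in free energy (harmonic, 1 M) above the reactant at its lowest located minimum at ωB97M-V/def2-TZVP//B3LYP-D3(BJ)/def2-SVP in the gas phase that comes to 23.4 kcal/mol. The Grimme treatment comes with a barrier in free energy (low modes after Grimme, 1 M) above the reactant at its lowest located minimum at ωB97M-V/def2-TZVP//B3LYP-D3(BJ)/def2-SVP in the gas phase that comes to 23.1 kcal/mol.

Now the zero of the count. There is one molecule here, so there are no partners to separate. The path has a minimum at its reactant end, and that minimum is a starting point of its own. From that minimum the step has a barrier in electronic energy above the minimum at the reactant end of the path at ωB97M-V/def2-TZVP//B3LYP-D3(BJ)/def2-SVP in the gas phase that comes to 23.6 kcal/mol.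

Last, where the step leads. The step carries a -12.6 kcal/mol reaction energy in electronic energy between the minima at the two ends of the path at B3LYP-D3(BJ)/def2-SVP in the gas phase. It also carries a -18.5 kcal/mol reaction energy in electronic energy between the minima at the two ends of the path at ωB97M-V/def2-TZVP//B3LYP-D3(BJ)/def2-SVP in the gas phase.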